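How close can a forecast drawn from the structures alone come to what the calculation gives for this step?

Let us begin with what the forecaster could see, and what not. The forecaster could see the two structures, the bonds that change, the level, the medium and the question asked; it could see no number of the calculation. You can stand in the same place, so here is the drawing: `C[N:4]([C:6](c1cccc(Cl)c1)=[O:7])[SiH:9](C)C>>C/[N:4]=[C:6](\c1cccc(Cl)c1)[O:7][SiH:9](C)C`.

Read it atom by atom. On the left, N4 carries a methyl group, C6 and Si9. Si9 bears a hydrogen and two methyl groups. C6 is double-bonded to O7 and also carries an aryl ring with a chlorine atom on it. On the right, Si9 is bonded to O7 and no longer to N4, and N4 keeps its methyl group. Two bonds are at stake in the drawing: Si9-O7 forms and Si9-N4 breaks. Between them, N4-C6 rises to a double bond and C6-O7 drops to a single bond. One molecule goes in and one molecule comes out. The step drawn here, read from left to right, is a 1,3-shift of a silyl group from nitrogen to oxygen.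

Now take the forecaster's seat. The forecaster pictured silicon bound to N4 and O7 at once, with a ring running through Si9, N4, C6 and O7. It reasoned that the narrow angles of that ring would be the main cost of the step. It concluded that this cost would fix the height of the barrier. The forecaster expected Si9-N4 to be stretched at the transition state and Si9-O7 to be partly made. It reasoned that Si9-O7 would be somewhat shorter than Si9-N4 at that point, since a silicon-oxygen bond should be intrinsically shorter than a silicon-nitrogen bond. It concluded that the transition state would be central.

Now the calculation, beginning with the bond that breaks. The optimised structures have Si9-N4 measuring 1.81 Å at the reactant end of the path and then Si9-N4 measuring 2.01 Å at the transition state. The forecast of 2.05 Å for Si9-N4 came out 0.04 Å too long, which counts as a hit.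

The new bond comes next. The computed path holds Si9-O7 measuring 1.72 Å at the product end of the path and Si9-O7 measuring 1.99 Å at the transition state. The forecast of 1.95 Å for Si9-O7 came out 0.04 Å too short, which counts as a hit.

For the changes in bonding, by bond order is meant the Wiberg bond order in the IAO basis, by charge the IAO charge, at B3LYP-D3(BJ)/def2-SVP. Computed charges give N4 with a charge of -0.43 e at the reactant end of the path and N4 with a charge of -0.36 e at the transition state. On the other side of the ring of atoms stand O7 with a charge of -0.49 e at the reactant end of the path and O7 with a charge of -0.53 e at the transition state. Silicon itself appears as Si9 with a charge of 1.05 e at the reactant end of the path and Si9 with a charge of 1.08 e at the transition state.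

How far have the bonds come at the transition state? The calculation finds Si9-O7 with a bond order of 0.41 beside Si9-N4 with a bond order of 0.47. Around C6 stand N4-C6 with a bond order of 1.49 and C6-O7 with a bond order of 1.31. Si9-O7 has made 54% of its change in bond order, and Si9-N4 has made 40% of its change in bond order. On average the two forming and breaking bonds stand at 47% of their change in bond order, and the path shows a synchronicity of 0.85 at the transition state. The blind forecast that the transition state would be central holds: the transition state is central. The path has a single stage.

That leaves the height of the step. Energies are given in electronic energy at ωB97X-D/def2-TZVP//B3LYP-D3(BJ)/def2-SVP in the gas phase, unless something else is named, and a barrier is counted from the reactant at its lowest located minimum. Across the step the calculation arrives at a reaction energy in electronic energy between the separate, relaxed molecules of the two sides at ωB97X-D/def2-TZVP//B3LYP-D3(BJ)/def2-SVP in the gas phase that comes to 3.0 kcal/mol.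

What does a surrounding medium do to the climb? Going from the gas phase to a conductor-like polarizable continuum model of acetonitrile at B3LYP-D3(BJ)/def2-SVP, in electronic energy, moves the barrier, counted from the reactant at its lowest located minimum, by 0.9 kcal/mol, which counts as about the same. Going from the gas phase to a conductor-like polarizable continuum model of toluene at B3LYP-D3(BJ)/def2-SVP, in electronic energy, moves the barrier, counted from the reactant at its lowest located minimum, by 0.5 kcal/mol, which counts as about the same.

Now the barrier across the levels. With the saddle point and the minima on both sides kept as optimised at B3LYP-D3(BJ)/def2-SVP, the barrier in electronic energy above the reactant at its lowest located minimum in the gas phase comes to 14.4 kcal/mol at B3LYP-D3(BJ)/def2-SVP, 13.5 kcal/mol at B3LYP-D3(BJ)/6-31G(d), 16.1 kcal/mol at ωB97X-D/6-311+G(d,p), 14.7 kcal/mol at ωB97X-D/def2-SVP and 14.2 kcal/mol at ωB97X-D/def2-TZVP. The blind forecast of 23.0 kcal/mol for the barrier in electronic energy above the reactant at its lowest located minimum at ωB97X-D/def2-TZVP//B3LYP-D3(BJ)/def2-SVP in the gas phase came out 8.8 kcal/mol too high.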